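The forecaster could see the two drawn structures, the list of bonds that change, and the method that was to be used. It could see no energy, no distance and no charge from the calculation. So the starting point is the drawings alone.

The reactant is `[H]/[N:3]=[c:9]1\[o:6]o[cH:5][c:1]1N`, a five-membered ring that holds two neighbouring oxygen atoms. C9 carries an imine nitrogen, N3, outside the ring. C1 carries an amino group. C5 carries a hydrogen and is joined to the second ring oxygen. The product is `N[C:1]([CH:5]1O[O:6]1)=[C:9]=[NH:3]`. In it O6 has left C9 and sits on C5, so C5 and the two oxygen atoms make a three-membered ring. C9 is no longer in any ring and stands between C1 and N3 in a chain of cumulated double bonds. On the way C9-O6 breaks and C5-O6 forms. No hydrogen moves.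

From this the forecaster reasoned that O6 must pass over C1 and bridge C9 and C5 on its way. It thought that the lone pairs on nitrogen should push into the ring and weaken the bond from C9 to O6. The forecaster argued that the product would be costly, with a small peroxide ring and with the delocalisation of the starting ring lost. The forecaster concluded that the climb should be a demanding one and that the saddle point should look like the product. It expected the new bond to be advanced and the old one to be stretched. The forecaster pictured the migrating oxygen roughly between its two ends, and it guessed that the forming contact would be somewhat the shorter of the two.

Now to the optimised saddle point. The reacting atoms C9, C1, C5 and O6 form a ring of four atoms there, and the structure has a single imaginary frequency of 654i cm-1. For the new bond the geometry shows a C5-O6 distance of 1.88 Å at the transition state, against a C5-O6 distance of 1.38 Å at the product end of the path. On that contact, the blind forecast of 1.85 Å for C5-O6 at the transition state came out 0.03 Å too short, which counts as a hit. The old bond starts from a C9-O6 distance of 1.38 Å at the reactant end of the path, and at the top of the path the calculation finds a C9-O6 distance of 2.41 Å at the transition state. The forecast of 2.00 Å for C9-O6 came out 0.41 Å too short.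

How far each bond has come is a question for bond orders; charges are IAO charges and bond orders are Wiberg bond orders in the IAO basis, at B3LYP-D3(BJ)/def2-SVP. By that count C9-O6 stands at 87% of its change in bond order at the transition state, and C5-O6 stands at 41% of its change in bond order. The carbon frame has moved as well: the computed values are a bond order of 1.46 for C9-C1, a bond order of 2.16 for C9-N3 and a bond order of 1.19 for C1-C5. The motion across the top belongs to one contact, for C5-O6 makes up 96% of the stretching of the two forming and breaking bonds in the imaginary mode. The charges tell where the electrons sit while O6 is in transit. On the travelling oxygen there is -0.16 e on O6 at the reactant end of the path and -0.38 e on O6 at the transition state. The carbon that receives it has -0.02 e on C5 at the reactant end of the path and 0.26 e on C5 at the transition state. As a whole, on average the two forming and breaking bonds stand at 64% of their change in bond order. Regarding the place of the saddle point on the path, the blind forecast that the transition state would be late holds: the saddle point is late.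

What remains is the cost. A word on conventions: what follows is electronic energy at ωB97M-V/def2-TZVP on geometries from B3LYP-D3(BJ)/def2-SVP in the gas phase wherever nothing else is named, with each barrier counted from the minimum at the reactant end of the path. The product side lies at a reaction energy of 41.4 kcal/mol in electronic energy between the minima at the two ends of the path at ωB97M-V/def2-TZVP//B3LYP-D3(BJ)/def2-SVP in the gas phase. For the climb itself the computed result is a barrier of 78.4 kcal/mol in electronic energy above the minimum at the reactant end of the path at ωB97M-V/def2-TZVP//B3LYP-D3(BJ)/def2-SVP in the gas phase. Here the blind forecast of 35.0 kcal/mol for the barrier in electronic energy above the minimum at the reactant end of the path at ωB97M-V/def2-TZVP//B3LYP-D3(BJ)/def2-SVP in the gas phase came out 43.4 kcal/mol too low.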